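Reading the drawn structures, beginning with what sits at the reacting atoms. In `c1ccc([C:5]([CH:10]=[C:1]=[O:4])=[O:9])cc1` a phenyl ring sits on C5, and C5 carries O9 as a ketone. C5 is joined to C10, which bears one hydrogen and is double-bonded to C1, and C1 is double-bonded to O4, the ketene end of the molecule. In `CC(=O)OC[CH:2]=[O:7]` the aldehyde carbon C2 bears one hydrogen, a double bond to O7 and a methylene group, and that methylene carries the oxygen of an acetate ester. The product as drawn is `CC(=O)OC[C@@H:2]1[O:9][C:5](c2ccccc2)=[CH:10][C:1](=[O:4])[O:7]1`. As drawn, from left to right, this step is a [4+2] cycloaddition of an alpha-oxoketene with a carbonyl compound to a 1,3-dioxin-4-one.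

The chain O9, C5, C10, C1 of the ketene partner meets the pair C2 and O7 of the aldehyde. Two bonds form: O9-C2 joins the ketone oxygen to the aldehyde carbon, and C1-O7 joins the ketene carbon to the aldehyde oxygen. Along the chain the double bonds shift: O9-C5 drops to a single bond, C5-C10 rises to a double bond, and C10-C1 drops to a single bond. In the aldehyde part, C2-O7 drops to a single bond. No atom leaves and no hydrogen changes place. New in the product is a six-membered ring closed through those two bonds. C2 now bears two ring oxygens, its hydrogen and the side chain with the ester, and it is a stereocentre, drawn as one configuration. C1 now bears both O4 and O7.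

Gas phase, electronic energies, barriers from the complex of the two partners; the geometries come from B3LYP-D3(BJ)/def2-SVP. A complex of the two molecules lies 10.2 kcal/mol below them at B3LYP-D3(BJ)/def2-SVP, and the saddle point 4.0 kcal/mol below them: counted from the separated molecules the barrier would be negative, so the barriers here count from the complex. The depth of the complex is no sharp number here: in a double-zeta basis close partners borrow each other's basis functions, and that lowers both the complex and the transition state by a few kcal/mol against the separated molecules. This step's barrier is 6.2 kcal/mol at B3LYP-D3(BJ)/def2-SVP and 8.4 kcal/mol at B3LYP-D3(BJ)/def2-TZVP: it moves by +2.2 kcal/mol. Of its class 248 steps are computed alike: for them that move has a median of +1.7 kcal/mol, and eight of ten lie between +0.8 kcal/mol and +2.4 kcal/mol: this step lies inside that span. What to allow for on a next step of this class computed alike: 0.9 kcal/mol around the barrier at B3LYP-D3(BJ)/def2-SVP with the class's median added, as in eight of ten or more of these steps. For this step too the sum came within the allowance: 7.9 kcal/mol, 0.5 kcal/mol from its barrier at B3LYP-D3(BJ)/def2-TZVP; without the median added the miss is 2.2 kcal/mol; this step is itself among the 248 steps counted.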